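`[CH:2]#[N+:8][NH-:1].COC[CH:3]=[CH2:4]`

Two bonds have to be made in this step: C2-C4 forms and N1-C3 forms. No bond of the drawn reactants breaks outright. The three-atom partner `[CH:2]#[N+:8][NH-:1]` offers its carbon end C2 and its nitrogen end N1, with N8 between them; as drawn, N8 carries the positive formal charge and N1 the negative one. The alkene `COC[CH:3]=[CH2:4]` offers the methylene end C4 and the substituted carbon C3, which bears the methoxymethyl group. As the ring closes, C4-C3 drops to a single bond, and the triple bond drawn for C2-N8 becomes the double bond of the product `COC[C@H:3]1[NH:1][N:8]=[CH:2][CH2:4]1`. In that product the nitrogen N1 is joined to the substituted carbon C3, and C2 to the methylene carbon C4. At the saddle point the reacting atoms form a ring of five atoms.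

The saddle point and the minima on both sides were optimised at B3LYP-D3(BJ)/def2-SVP; the other two levels considered are single points on those structures. What remains open is a matter of numbers. How high is the barrier for this step, and how far does the value depend on the level that is named with it? What does the dispersion term contribute, and what does the change of basis set do?

A convention comes before any energy: the level is B3LYP-D3(BJ)/def2-SVP in the gas phase and the energies are given in electronic energy, unless something else is named; a barrier is counted from the separated molecules.

The shifts are taken before the barriers themselves. For the dispersion correction the calculation finds that at B3LYP-D3(BJ)/def2-SVP, in electronic energy, the D3(BJ) dispersion term lowers the barrier, counted from the separated molecules, by 5.7 kcal/mol. For the basis set, set against B3LYP-D3(BJ)/def2-SVP, B3LYP-D3(BJ)/def2-TZVP//B3LYP-D3(BJ)/def2-SVP raises the barrier, counted from the separated molecules, by 2.0 kcal/mol, both in electronic energy in the gas phase.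

With the shifts stated, the three barriers of this one saddle point can be set side by side: keeping the structures of the saddle point and of the minima on both sides as B3LYP-D3(BJ)/def2-SVP gave them, the barrier in electronic energy above the separated molecules in the gas phase is 3.8 kcal/mol at B3LYP-D3(BJ)/def2-SVP, 9.6 kcal/mol at B3LYP/def2-SVP and 5.8 kcal/mol at B3LYP-D3(BJ)/def2-TZVP.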